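The reactant `C=C[CH2:1][CH2:6][O:7][C:3](C)=[O:5]` is an acetate ester. O7 is the single-bonded ester oxygen; it joins the methylene carbon C6 to the carbonyl carbon C3, which also bears a methyl group and the carbonyl oxygen O5. Next to C6 stands C1, which carries the hydrogen H1 and a vinyl group. The products are the diene `C=CC=C` and the acid `CC(=O)O`.

Which bonds must change to get there? H1-C1 breaks, C6-O7 breaks, and H1-O5 forms. C1-C6 rises to a double bond and O7-C3 rises to a double bond, while C3-O5 drops to a single bond. At the transition state the reacting atoms C1, C6, O7, C3, O5 and H1 form a ring of six atoms.

How many stages should such a path have? The forecaster reasoned that all these changes belong to a single cyclic shift of electrons around that ring. It therefore expected one transition state, no intermediate and a path in one stage.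

Where should the transition state lie, and how high? The forecaster judged that diene and acid would come out close to the reactant in energy or somewhat above it, and it expected a central transition state for that reason. The forecaster thought that the vinyl group on C1 would stabilise the developing double bond by conjugation. It expected a barrier somewhat under that of a plain alkyl acetate.

Which of the two breaking bonds should move first? The forecaster argued that C6-O7 would be the weaker and more polarisable bond, and that its loosening would make H1 ready to leave. It expected C6-O7 to change before H1-C1.

Now to the calculation, and two conventions come before anything else. Throughout, energies are given in electronic energy at B3LYP-D3(BJ)/def2-SVP in the gas phase, unless something else is named, and a barrier is counted from the minimum at the reactant end of the path. Also, by bond order is meant the Wiberg bond order in the IAO basis, by charge the IAO charge.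

What do the three bonds look like on the way up, with H1 still on the carbon side? In the computed path, 25% into the stretch of the path in which the bonds change, the electronic energy at B3LYP-D3(BJ)/def2-SVP in the gas phase stands at 30.0 kcal/mol above the minimum at the reactant end of the path; H1-O5 is 1.64 Å long (bond order 0.09), H1-C1 is 1.10 Å long (0.79), C6-O7 is 1.70 Å long (0.79).

Where along this stretch does the top come? For the ester, the transition state comes at 52% of the stretch of the path in which the bonds change. On the question of position, the blind forecast that the transition state would be central holds: judged by how far the bond changes have come, the transition state is central.

How high is the top? For the elimination the path itself has a barrier in electronic energy above the minimum at the reactant end of the path at B3LYP-D3(BJ)/def2-SVP in the gas phase that comes to 45.3 kcal/mol. On the same geometries the second level yields a barrier in electronic energy above the minimum at the reactant end of the path at ωB97M-V/def2-TZVP//B3LYP-D3(BJ)/def2-SVP in the gas phase that comes to 49.9 kcal/mol. As for the height, the blind forecast of 40.0 kcal/mol for the barrier in electronic energy above the minimum at the reactant end of the path at B3LYP-D3(BJ)/def2-SVP in the gas phase lies 5.3 kcal/mol under the calculated value.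

Do the two breaking bonds change one after the other? The calculation places their midpoints: C6-O7 is half changed at 51% of the stretch of the path in which the bonds change, and H1-C1 is half changed at 50% of that stretch. Turning to the sequence: the blind forecast that C6-O7 would change before H1-C1 along the path stays open: the calculation does not settle it.

What remains of the ring on the product side, where the place of H1 and the distance between C6 and O7 are the things to look at? Beyond the top, 76% into the stretch of the path in which the bonds change, the electronic energy at B3LYP-D3(BJ)/def2-SVP in the gas phase stands at 32.2 kcal/mol above the minimum at the reactant end of the path; H1-O5 is 0.99 Å long (bond order 0.73), H1-C1 is 1.74 Å long (0.09), C6-O7 is 2.05 Å long (0.15).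

Is there any pause between the two ends of the path? The blind forecast that the path would run in one stage holds: the path has a single stage.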